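`c1ccc([CH:7]=[N+:6]=[N-:5])cc1.C1[CH:1]=[CH:8]1`

Notes to self on this cycloaddition. Bonds to make: C7-C1 forms and N5-C8 forms. Nothing is marked as breaking. As drawn, C7-N6 drops to a single bond and C1-C8 drops to a single bond. The whole step is `c1ccc([CH:7]=[N+:6]=[N-:5])cc1.C1[CH:1]=[CH:8]1>>c1ccc([C@@H:7]2[N:6]=[N:5][C@@H:8]3C[C@H:1]23)cc1`.

The partners are `[N-:5]=[N+:6]=[CH:7]c1ccccc1`, where C7 carries the phenyl group and one hydrogen and N5 is the terminal nitrogen with the formal negative charge, and `[CH:8]1=[CH:1]C1`, a three-membered ring whose double bond is C1-C8. The product `c1ccc([C@@H:7]2[N:6]=[N:5][C@@H:8]3C[C@@H:1]32)cc1` keeps the three-membered ring and has a new five-membered ring joined to it along C1-C8. At the saddle point the reacting atoms C7, N6, N5, C8 and C1 form a ring of five atoms.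

The geometries, saddle point and minima on both sides, come from B3LYP-D3(BJ)/def2-SVP in the gas phase. Every other level named below is a single point on those geometries.

Questions to keep in mind. How high is the barrier at the level of the geometries? What does each of the other levels make of it, and of the reaction energy?

Convention before any energy: unless something else is named, an energy here is an electronic energy at B3LYP-D3(BJ)/def2-SVP in the gas phase, and a barrier is counted from the separated molecules. For the geometry's own level the calculation gives a barrier of 6.3 kcal/mol in electronic energy above the separated molecules at B3LYP-D3(BJ)/def2-SVP in the gas phase. The other side of the step lies at a -54.7 kcal/mol reaction energy in electronic energy between the separate, relaxed molecules of the two sides at B3LYP-D3(BJ)/def2-SVP in the gas phase.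

Now the same name with the other basis set. On those geometries comes a barrier of 8.3 kcal/mol in electronic energy above the separated molecules at B3LYP-D3(BJ)/def2-TZVP//B3LYP-D3(BJ)/def2-SVP in the gas phase. As a shift, set against B3LYP-D3(BJ)/def2-SVP, B3LYP-D3(BJ)/def2-TZVP//B3LYP-D3(BJ)/def2-SVP raises the barrier, counted from the separated molecules, by 2.0 kcal/mol, both in electronic energy in the gas phase. Its product side comes out as a -50.9 kcal/mol reaction energy in electronic energy between the separate, relaxed molecules of the two sides at B3LYP-D3(BJ)/def2-TZVP//B3LYP-D3(BJ)/def2-SVP in the gas phase.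

Next the two levels of the second family. One of them yields a barrier of 8.2 kcal/mol in electronic energy above the separated molecules at M06-2X/6-31G(d)//B3LYP-D3(BJ)/def2-SVP in the gas phase, and set against B3LYP-D3(BJ)/def2-SVP, M06-2X/6-31G(d)//B3LYP-D3(BJ)/def2-SVP raises the barrier, counted from the separated molecules, by 1.9 kcal/mol, both in electronic energy in the gas phase. With it goes a -63.2 kcal/mol reaction energy in electronic energy between the separate, relaxed molecules of the two sides at M06-2X/6-31G(d)//B3LYP-D3(BJ)/def2-SVP in the gas phase. Its sibling has a barrier of 9.0 kcal/mol in electronic energy above the separated molecules at M06-2X/6-311+G(d,p)//B3LYP-D3(BJ)/def2-SVP in the gas phase, and set against B3LYP-D3(BJ)/def2-SVP, M06-2X/6-311+G(d,p)//B3LYP-D3(BJ)/def2-SVP raises the barrier, counted from the separated molecules, by 2.7 kcal/mol, both in electronic energy in the gas phase. Here I note a -59.4 kcal/mol reaction energy in electronic energy between the separate, relaxed molecules of the two sides at M06-2X/6-311+G(d,p)//B3LYP-D3(BJ)/def2-SVP in the gas phase.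

Then the third family, again two basis sets. For the one, set against B3LYP-D3(BJ)/def2-SVP, ωB97X-D/def2-SVP//B3LYP-D3(BJ)/def2-SVP raises the barrier, counted from the separated molecules, by 2.8 kcal/mol, both in electronic energy in the gas phase. Alongside stands a -62.8 kcal/mol reaction energy in electronic energy between the separate, relaxed molecules of the two sides at ωB97X-D/def2-SVP//B3LYP-D3(BJ)/def2-SVP in the gas phase. For the other, set against B3LYP-D3(BJ)/def2-SVP, ωB97X-D/def2-TZVP//B3LYP-D3(BJ)/def2-SVP raises the barrier, counted from the separated molecules, by 5.0 kcal/mol, both in electronic energy in the gas phase. Its energy of reaction is a -59.1 kcal/mol reaction energy in electronic energy between the separate, relaxed molecules of the two sides at ωB97X-D/def2-TZVP//B3LYP-D3(BJ)/def2-SVP in the gas phase.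

For quick lookup of all six barriers in one line: on the geometries optimised at B3LYP-D3(BJ)/def2-SVP, the saddle point's and those of the minima on both sides, the barrier in electronic energy above the separated molecules in the gas phase comes to 6.3 kcal/mol at B3LYP-D3(BJ)/def2-SVP, 8.3 kcal/mol at B3LYP-D3(BJ)/def2-TZVP, 9.0 kcal/mol at M06-2X/6-311+G(d,p), 8.2 kcal/mol at M06-2X/6-31G(d), 9.1 kcal/mol at ωB97X-D/def2-SVP and 11.3 kcal/mol at ωB97X-D/def2-TZVP.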